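On seeing `CCOC(=O)C[S:3]C.C[CH2:5][Cl:4]>>CCOC(=O)C[S@+:3](C)[CH2:5]C.[Cl-:4]`, the forecaster thought of charge being created from two neutral partners. The step drawn here, read from left to right, is a bimolecular alkylation of a sulfide by an alkyl halide to a sulfonium salt. Partner A is `CCOC(=O)C[S:3]C`, which bears S3, and partner B is `C[CH2:5][Cl:4]`, which bears Cl4 and C5.

What do the structures show? Partner A carries S3 between a methyl group and a methylene carbon, and that methylene carbon leads on to the ethyl ester group. Partner B is an ethyl group with Cl4 on its methylene carbon C5. S3-C5 forms and C5-Cl4 breaks. In the product S3 has three carbon neighbours and a formal positive charge, and Cl4 stands alone as chloride with a formal negative charge.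

How hard should this step be? The forecaster reasoned that the ester group one carbon from sulfur would pull electron density through the sigma framework. It expected a somewhat weaker donor at S3 and a barrier raised a little. The forecaster judged that backside approach at C5 would be only mildly hindered by the adjacent methyl group. Chloride was thought to be a moderate leaving group. Neutral sulfur nucleophiles were expected to alkylate alkyl chlorides only slowly. The forecaster concluded that the barrier from the reactant complex should come from balancing these points.

What should the transition state look like? The forecaster reasoned that charge separation would develop only as the bonds reorganize, and it expected a central transition state. The forecaster pictured C5-Cl4 stretched beyond its normal length. S3-C5 was expected to stay somewhat longer than the final bond.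

How long is the breaking bond in the calculation? The path opens with a C5-Cl4 distance of 1.84 Å at the reactant end of the path, and the optimised structure of the transition state has a C5-Cl4 distance of 2.45 Å at the transition state. The forecast of 2.35 Å for C5-Cl4 is 0.10 Å shorter than the calculated value and counts as a hit.

And the bond to sulfur? The computed transition state has an S3-C5 distance of 2.50 Å, and the path closes with an S3-C5 distance of 1.84 Å at the product end of the path. The blind forecast of 2.30 Å for S3-C5 at the transition state is 0.20 Å shorter than the calculated value.

How straight is the line of attack? The three reacting atoms form an angle S3-C5-Cl4 of 160° at the transition state.

How far have the two bonds come? By bond order is meant the Wiberg bond order in the IAO basis, by charge the IAO charge, at B3LYP-D3(BJ)/ma-def2-SVP (with p functions on hydrogen). The transition state carries a bond order of 0.37 for S3-C5 at the transition state and a bond order of 0.40 for C5-Cl4. S3-C5 stands at 39% of its change in bond order, and C5-Cl4 stands at 59% of its change in bond order. On average the two forming and breaking bonds stand at 49% of their change in bond order, and the calculation adds a synchronicity of 0.80 at the transition state. The blind forecast that the transition state would be central holds: this is a central transition state.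

How many stages does the path have? The path has a single stage.

How are the charges spread over the reacting atoms? On S3 the calculation has a charge of 0.08 e on S3 at the reactant end of the path and a charge of 0.29 e on S3 at the transition state. On C5 the values are a charge of -0.18 e on C5 at the reactant end of the path and a charge of -0.08 e on C5 at the transition state. Cl4 carries a charge of -0.19 e on Cl4 at the reactant end of the path and a charge of -0.69 e on Cl4 at the transition state. Between the partners, partner A has given up 0.30 e of charge at the transition state, and partner B has taken up 0.30 e of charge at the transition state.

Which pair of frontier orbitals stands closer in energy? The gap from the HOMO of partner B to the LUMO of partner A at B3LYP-D3(BJ)/ma-def2-SVP (with p functions on hydrogen), 7.5 eV, is larger than the gap from the HOMO of partner A to the LUMO of partner B at B3LYP-D3(BJ)/ma-def2-SVP (with p functions on hydrogen), 6.6 eV.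

What does the step cost? The level is ωB97M-V/def2-TZVP//B3LYP-D3(BJ)/ma-def2-SVP (with p functions on hydrogen) in a conductor-like polarizable continuum model of acetonitrile and the energies are given in electronic energy, unless something else is named; a barrier is counted from the complex of the two partners; the geometries were optimised in that medium too. The energy spent on reshaping the partners comes in first: the electronic distortion energy of partner B at B3LYP-D3(BJ)/ma-def2-SVP (with p functions on hydrogen) in a conductor-like polarizable continuum model of acetonitrile, 26.3 kcal/mol, is larger than that of partner A, 0.3 kcal/mol. The 0.3 kcal/mol of electronic energy to distort partner A, the 26.3 kcal/mol of electronic energy to distort partner B and the electronic interaction energy of -11.0 kcal/mol between them add up to the barrier of 15.6 kcal/mol in electronic energy above the separated molecules at B3LYP-D3(BJ)/ma-def2-SVP (with p functions on hydrogen) in a conductor-like polarizable continuum model of acetonitrile.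

How do the two ends of the path compare? Between them lies a reaction energy in electronic energy between the minima at the two ends of the path at ωB97M-V/def2-TZVP//B3LYP-D3(BJ)/ma-def2-SVP (with p functions on hydrogen) in a conductor-like polarizable continuum model of acetonitrile that comes to -2.3 kcal/mol.

How high is the climb from the complex? The step has a barrier in electronic energy above the complex of the two partners at ωB97M-V/def2-TZVP//B3LYP-D3(BJ)/ma-def2-SVP (with p functions on hydrogen) in a conductor-like polarizable continuum model of acetonitrile that comes to 26.5 kcal/mol. The blind forecast of 27.0 kcal/mol for the barrier in electronic energy above the complex of the two partners at ωB97M-V/def2-TZVP//B3LYP-D3(BJ)/ma-def2-SVP (with p functions on hydrogen) in a conductor-like polarizable continuum model of acetonitrile lies 0.5 kcal/mol over the calculated value and counts as a hit.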